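`O=[c:9]1[o:1][c:8](-c2ccc(Cc3ccccc3)s2)[n:4][s:2]1`

The bonds at stake, C8-O1 and S2-C9, are labelled in the reaction as drawn: `O=[c:9]1[o:1][c:8](-c2ccc(Cc3ccccc3)s2)[n:4][s:2]1>>O=[C:9]=[O:1].c1ccc(Cc2ccc([C:8]#[N+:4][S-:2])s2)cc1`. The step drawn here, read from left to right, is a loss of carbon dioxide from a 1,3,4-oxathiazol-2-one to a nitrile sulfide. The oxathiazolone ring of the reactant has five members: two carbons, one oxygen, one nitrogen and one sulfur. Within it, C9 is bonded to O1 and S2 and carries an unlabelled oxygen outside the ring as a carbonyl group. C8 stands between O1 and N4, and N4 is bonded to S2. Outside the ring, C8 bears a thiophene through the carbon next to the thiophene sulfur. The other carbon next to that sulfur carries a benzyl group, a methylene link to a phenyl ring. The reactant shows no formal charges. On the product side stand two molecules. One is carbon dioxide, with C9 as its central carbon between O1 and the former carbonyl oxygen, and C9-O1 is drawn there as a double bond. The other is the nitrile sulfide, an open chain of C8, N4 and S2 in which C8-N4 is drawn as a triple bond. N4 carries a formal positive charge and S2 a formal negative charge. Cleavage of C8-O1 detaches O1 from the carbon that bears the thiophene, and cleavage of S2-C9 detaches C9 from the sulfur. No pair of atoms on the product side is newly bonded. The energies are electronic, in the gas phase; one set of geometries, optimised at B3LYP-D3(BJ)/def2-SVP, serves both levels; reaction energies are differences between the separate, relaxed molecules of the two sides. At B3LYP/def2-SVP this step's reaction energy is 8.5 kcal/mol; at B3LYP-D3(BJ)/def2-SVP it is 13.3 kcal/mol: a shift of +4.8 kcal/mol. Among the 261 steps counted for this class, shifts run from +4.5 kcal/mol to +5.3 kcal/mol in eight cases of ten, with a median of +4.8 kcal/mol; this step is among those counted and lies inside that span. With a further step of this class in hand, the reaction energy at B3LYP-D3(BJ)/def2-SVP is estimated as the one at B3LYP/def2-SVP plus 4.8 kcal/mol, with a margin of 0.5 kcal/mol, as far as that span reaches from the median; the margin tells how well the one level can stand in for the other in this class, not how accurate either is. Worked on this step, 8.5 kcal/mol plus 4.8 kcal/mol makes 13.3 kcal/mol: the value at B3LYP-D3(BJ)/def2-SVP, to the tenth.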